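A student asks: how does this open chain become a ring, and how high is the barrier on the way there?

Let us begin at the reactant end, with the reaction as drawn: `C[C:5](=[CH2:1])[N-:6][N+:4]#[C:7]c1ccccc1F>>C[C:5]1=[N:6][N:4]=[C:7](c2ccccc2F)[CH2:1]1`.

The step drawn here, read from left to right, is a 1,5-electrocyclisation of an N-vinyl nitrile imine.

Read the left side atom by atom. The methylene end C1 is double-bonded to C5, and C5 also carries a methyl group and N6. N6 carries the minus sign of the drawing and is bonded to N4, which carries the plus sign. N4 is triple-bonded to C7, and C7 carries the fluorophenyl ring. So the reactant is an open chain of five atoms, C1, C5, N6, N4 and C7, with C1 and C7 at its two ends.

Now read the right side. The product `CC1=NN=C(c2ccccc2F)C1` has a five-membered ring with two nitrogens in it, and the fluorophenyl ring stands on that ring as a substituent.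

One bond forms in this step, C7-C1. The drawn bonds around it shift as well: C5-C1 drops to a single bond, N6-C5 rises to a double bond, and C7-N4, drawn triple on the left, is drawn double on the right.

What stays open is where the barrier stands on the way and how high it is, and we can follow that from the reactant end. Two conventions carry through everything below. Here barriers are counted from the minimum at the reactant end of the path; unless something else is named they are given in electronic energy, in the gas phase, at B3LYP-D3(BJ)/def2-SVP. The charges are IAO charges and the bond orders are of Wiberg's kind, in the IAO basis.

Start with C7 and C1, the two chain ends that the new bond joins. At 1% of the stretch of the path in which the bonds change the electronic energy at B3LYP-D3(BJ)/def2-SVP in the gas phase is 13.6 kcal/mol above the minimum at the reactant end of the path, with C7-C1 at 2.73 Å (bond order 0.11).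

Where does the transition state lie? The transition state lies at 32% of the stretch of the path in which the bonds change.

How high is the barrier? The calculation gives a barrier above the minimum at the reactant end of the path, in electronic energy at B3LYP-D3(BJ)/def2-SVP in the gas phase that comes to 18.5 kcal/mol. Right beside it stands a barrier above the minimum at the reactant end of the path, in electronic energy at ωB97M-V/def2-TZVP//B3LYP-D3(BJ)/def2-SVP in the gas phase that comes to 14.5 kcal/mol.

And how far has the bond change come at that saddle point? Judged by how far the bond change has come at the transition state, 27% (under 40% early, over 60% late), the transition state is early; the per cent of the stretch says where it lies on the way, which is another measure.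

Where on the stretch does the new bond C7-C1 reach the midpoint of its change? C7-C1 has made half of its change by 49% of the stretch of the path in which the bonds change. The path has a single stage.

Now turn back to C7 and C1, the atoms of the new ring bond. At 98% of the stretch of the path in which the bonds change the electronic energy at B3LYP-D3(BJ)/def2-SVP in the gas phase is 23.5 kcal/mol below the minimum at the reactant end of the path, with C7-C1 at 1.65 Å (bond order 0.96). From the point at 98% of that stretch the energy has 17.8 kcal/mol yet to fall to the minimum at the product end of the path. The calculation finds a -41.3 kcal/mol reaction energy between the minima at the two ends of the path, in electronic energy at B3LYP-D3(BJ)/def2-SVP in the gas phase. On the same geometries the more reliable ωB97M-V/def2-TZVP gives this step a reaction energy of -52.8 kcal/mol.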